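`CC[C:5](C)=[N+:4]=[N-:8].COC[C:7]#[CH:1]>>CC[C@@:5]1(C)[N:4]=[N:8][C:7](COC)=[CH:1]1`

`CC[C:5](C)=[N+:4]=[N-:8].C[C:7]#[CH:1]>>CC[C@@:5]1(C)[N:4]=[N:8][C:7](C)=[CH:1]1`

Each of the two reactions drawn here, read from left to right, is a 1,3-dipolar cycloaddition of a diazo compound to an alkyne.

In both the methoxymethyl member and the methyl member the diazo compound is the same molecule, `CC[C:5](C)=[N+:4]=[N-:8]`. Its chain of three atoms runs from C5, which carries a methyl group and an ethyl group, through N4 to the terminal nitrogen N8. The partner in each member is a terminal alkyne, with C1 as the carbon that bears hydrogen and C7 as the internal carbon of the triple bond. Two bonds form in each reaction: C5-C1 joins the carbon end of the diazo compound to the terminal alkyne carbon, and N8-C7 joins the terminal nitrogen to the internal alkyne carbon. In the same step C5-N4 drops to a single bond, and C1-C7 drops from a triple bond to a double bond. The one change between the members is the group on C7: a methoxymethyl group in `COC[C:7]#[CH:1]`, where a methylene unit links C7 to the oxygen of a methoxy unit, and a methyl group in `C[C:7]#[CH:1]`. This group sits on a reacting atom, C7, one end of the new N8-C7 bond. Each product is a five-membered ring of C5, N4, N8, C7 and C1, with one double bond between N4 and N8 and another between C7 and C1. C5 is the saturated ring carbon, a stereocentre as drawn.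

No lower barrier is named where the two lie within 1.0 kcal/mol; each structure is optimised at B3LYP-D3(BJ)/def2-SVP, and the harmonic frequencies are computed on it at the same level; the zero of both barriers is the separated molecules; all barriers here come from one level, B3LYP-D3(BJ)/def2-SVP, in the gas phase; for the free energies every molecule counts as an ideal gas at 1 atm and 298.15 K; two freely moving molecules have become one body at the saddle point, which trades translation and rotation for vibration, and the free energy counts this trade where the electronic energy does not.

In electronic energy the barrier is 6.3 kcal/mol for the methoxymethyl member and 10.3 kcal/mol for the methyl member: the methoxymethyl member has the lower barrier, by 4.0 kcal/mol.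

In free energy, the methoxymethyl member has a barrier of 20.0 kcal/mol and the methyl member one of 23.0 kcal/mol; the gap is 3.0 kcal/mol, and the lower barrier is the methoxymethyl member's.

Between electronic energy and free energy the two barriers move by +13.7 kcal/mol (the methoxymethyl member) and +12.7 kcal/mol (the methyl member): the gap (the methyl member's barrier less the methoxymethyl member's) goes from +4.0 kcal/mol to +3.0 kcal/mol and so moves by 1.0 kcal/mol.

Over 327 counted pairs, made of 313 reactions of this class, 12.8 kcal/mol is the median size of a barrier's move and 0.6 kcal/mol that of a gap's; eight of ten gaps move by 1.1 kcal/mol or less; of the 226 pairs whose gap is called in electronic energy, the order in free energy is the same in 196, the reverse in none and too close to call in 30; the count takes in this pair too.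

Turning to a further pair of the class, the gap in electronic energy stands for the gap in free energy, give or take 1.1 kcal/mol in eight cases of ten; a single barrier is another matter: its median move, 12.8 kcal/mol, is at least twice the gap's, 0.6 kcal/mol; these numbers are on the change of the kind of energy alone, not on how true the harmonic treatment is.

Here the gap moves by 1.0 kcal/mol, which is within the allowance of 1.1 kcal/mol; the pair's order holds: the methoxymethyl member has the lower barrier in electronic energy and in free energy.

How often such an estimate holds was counted on some computed cases of the class; for further cases it may hold less often.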